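`F[C:6]([CH:5]=[CH2:8])=[CH2:2].c1cncc(C[CH:3]=[O:1])c1`

Read from the drawn structures, this case turns on one group on C6 of a diene: fluorine in `F[C:6]([CH:5]=[CH2:8])=[CH2:2].c1cncc(C[CH:3]=[O:1])c1>>F[C:6]1=[CH:5][CH2:8][O:1][C@@H:3](Cc2cccnc2)[CH2:2]1` and methyl in `C[C:6]([CH:5]=[CH2:8])=[CH2:2].c1cncc(C[CH:3]=[O:1])c1>>C[C:6]1=[CH:5][CH2:8][O:1][C@H:3](Cc2cccnc2)[CH2:2]1`. The aldehyde `[O:1]=[CH:3]Cc1cccnc1` is common to both members, and its pyridylmethyl arm stays on C3. Two bonds form, C2-C3 and C8-O1, and a ring of six atoms closes. C6 itself forms no new bond. It stands next to C2, which does, and also next to C5.

The forecaster expected the barrier to hang on how willingly the diene would give electron density to the carbonyl carbon. It reasoned that methyl on C6 would raise the occupied orbital of the diene and would stabilize positive charge at C6. The forecaster argued that fluorine should lower that orbital by inductive withdrawal and that its effect on a neighbouring cationic centre should be neutral at best. The forecaster concluded that the methyl member should have the lower barrier and gave a figure for the gap by which it should lie below the other.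

Unless something else is named, an energy here is an electronic energy at ωB97M-V/def2-TZVP on geometries from B3LYP-D3(BJ)/def2-SVP in the gas phase and a barrier is counted from the separated molecules. The blind forecast that the methyl member would have the lower barrier does not hold: the barrier in electronic energy above the separated molecules at ωB97M-V/def2-TZVP//B3LYP-D3(BJ)/def2-SVP in the gas phase for the fluoro member, 22.5 kcal/mol, is lower than that for the methyl member, 24.0 kcal/mol. As to the size of the separation, the blind forecast of 2.5 kcal/mol for the gap by which the methyl member would lie below the other, both barriers taken in electronic energy above the separated molecules at ωB97M-V/def2-TZVP//B3LYP-D3(BJ)/def2-SVP in the gas phase, came out 4.0 kcal/mol too large. In the calculation, the barrier in electronic energy above the separated molecules at ωB97M-V/def2-TZVP//B3LYP-D3(BJ)/def2-SVP in the gas phase of the fluoro member lies 1.5 kcal/mol below that of the methyl member. The barrier in electronic energy above the separated molecules at B3LYP-D3(BJ)/def2-SVP in the gas phase for the methyl member, 18.1 kcal/mol, is higher than that for the fluoro member, 16.3 kcal/mol.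

Now the two transition states, in each of which the reacting atoms form a ring of six atoms, endo in both members. Charges are IAO charges and bond orders are Wiberg bond orders in the IAO basis, at B3LYP-D3(BJ)/def2-SVP. The transition state is central in both members. The inquiry opens at C2, beside the varied group, with the bond to C3. The methyl member shows C2-C3 measuring 2.02 Å at the transition state of the methyl member, and the fluoro member shows C2-C3 measuring 2.05 Å at the transition state of the fluoro member. Across the ring stands the other forming bond, C8-O1. C8-O1 at the transition state of the methyl member, 2.08 Å, is longer than that bond at the transition state of the fluoro member, 2.02 Å. Within the methyl member, at the transition state of the methyl member, C2-C3 is further along than C8-O1.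

Among the reacting atoms, the two members are about the same in the charge on C8, the charge on C3 and the charge on O1, all at the transition state. At C2, the atom beside the varied group, the charge on C2 at the transition state of the methyl member, -0.30 e, is more positive than that at the transition state of the fluoro member, -0.34 e. Where the step ends, the reaction energy in electronic energy between the separate, relaxed molecules of the two sides at ωB97M-V/def2-TZVP//B3LYP-D3(BJ)/def2-SVP in the gas phase for the methyl member, -29.5 kcal/mol, and that for the fluoro member, -29.0 kcal/mol, are about the same.

Does the barrier go along with the charge on C2 in this pair?

In this pair the lower barrier in electronic energy above the separated molecules at ωB97M-V/def2-TZVP//B3LYP-D3(BJ)/def2-SVP in the gas phase goes with the more negative charge on C2 at the transition state.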